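What could a forecaster see here? It saw the drawn reaction, `[CH2:4]=[N+:7]=[N-:2].COC(OC)[CH:9]=[C:5](C)C>>COC(OC)[C@@H:9]1[CH2:4][N:7]=[N:2][C:5]1(C)C`, and the bonds that change. No energy, no length and no charge of the calculation lay before it. The step drawn here, read from left to right, is a 1,3-dipolar cycloaddition of a diazo compound to an alkene. Partner A is `[CH2:4]=[N+:7]=[N-:2]`, which bears N2, C4 and N7, and partner B is `COC([CH:9]=[C:5](C)C)OC`, which bears C5 and C9.

The drawing alone settles a good deal. In partner A, N7 stands between the methylene end C4 and the terminal N2. In partner B, C5 carries two methyl groups, while C9 carries one hydrogen and the carbon bearing two methoxy groups. Two bonds form, C4-C9 and N2-C5. C4-N7 drops to a single bond, and C9-C5 drops to a single bond. The product ring runs from C9 through C4, N7, N2 and C5 back to C9, a ring of five atoms. The drawing leaves three things open: how high the barrier stands, how long the forming bonds are at the transition state, and where on the path that transition state lies.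

On the barrier, the forecaster reasoned that the two methyl groups on C5 should raise it above that of a simple terminal alkene. The forecaster judged that the group on C9 was a weak donor (probably a mistake, since such an acetal group withdraws weakly by induction) offering little activation, and that the alkene was ill matched to the dipole. A barrier somewhat above that of the parent reaction was expected on these counts. On the lengths, the forecaster reasoned that the carbon end of the dipole was the more nucleophilic one and would reach for C9. C4-C9 was expected to be the shorter forming bond at the transition state. The forecaster argued that N2-C5 would stay distinctly longer because C5 was tertiary and the nitrogen end was the less nucleophilic one. On the position, the forecaster reasoned that two strong new bonds would make the step strongly exothermic, and it concluded that the transition state would stand early on the path.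

Any height needs a path to belong to, and what does this one look like? The path has a single stage. The saddle point on it carries a single imaginary frequency of 451i cm-1.

How high is that saddle point? Energies are given in electronic energy at ωB97M-V/def2-TZVP//B3LYP-D3(BJ)/def2-SVP in the gas phase and a barrier is counted from the separated molecules, unless something else is named. A first answer is a barrier that comes to 13.8 kcal/mol in electronic energy above the separated molecules at B3LYP-D3(BJ)/def2-SVP in the gas phase. The reference answer is a barrier that comes to 17.7 kcal/mol in electronic energy above the separated molecules at ωB97M-V/def2-TZVP//B3LYP-D3(BJ)/def2-SVP in the gas phase. The blind forecast of 18.0 kcal/mol for the barrier in electronic energy above the separated molecules at ωB97M-V/def2-TZVP//B3LYP-D3(BJ)/def2-SVP in the gas phase came out 0.3 kcal/mol too high, which counts as a hit.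

What lies at the other end of the path? Next comes a reaction energy that comes to -40.4 kcal/mol in electronic energy between the separate, relaxed molecules of the two sides at ωB97M-V/def2-TZVP//B3LYP-D3(BJ)/def2-SVP in the gas phase.

A height says nothing yet of who pays for it, and which molecule pays the bigger price for reaching the transition state? The electronic distortion energy of partner A at B3LYP-D3(BJ)/def2-SVP in the gas phase, 18.7 kcal/mol, is larger than that of partner B, 10.2 kcal/mol. Against that cost stands an electronic interaction energy of -15.0 kcal/mol between the two distorted partners at the transition state at B3LYP-D3(BJ)/def2-SVP in the gas phase.

Which pair of frontier orbitals deserves attention? The gap from the HOMO of partner A to the LUMO of partner B at B3LYP-D3(BJ)/def2-SVP, 6.3 eV, is larger than the gap from the HOMO of partner B to the LUMO of partner A at B3LYP-D3(BJ)/def2-SVP, 5.3 eV.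

Now the geometry, one forming bond at a time. The optimised structure has a C4-C9 distance of 2.26 Å at the transition state. The forecast of 2.20 Å for C4-C9 came out 0.06 Å too short, which counts as a hit. Across the second forming bond it has an N2-C5 distance of 2.32 Å. The forecast of 2.55 Å for N2-C5 came out 0.23 Å too long. For scale, the product end of the path has a C4-C9 distance of 1.54 Å at the product end of the path and an N2-C5 distance of 1.50 Å.

Distances leave open how much bonding has actually developed, and that calls for another measure. By bond order is meant the Wiberg bond order in the IAO basis, by charge the IAO charge, at B3LYP-D3(BJ)/def2-SVP. The bond order of N2-C5 at the transition state, 0.27, is smaller than that of C4-C9, 0.33. The bonds that give up order stand beside them, with a bond order of 1.32 for C4-N7 at the transition state, a bond order of 1.54 for C9-C5 and a bond order of 2.27 for N7-N2, which is drawn double on both sides but falls in computed order as it loses its partial triple-bond character.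

Has any charge moved between the two molecules at this point? Partner A has given up 0.06 e of charge at the transition state, and partner B has taken up 0.06 e of charge at the transition state.

What does the motion across the saddle point involve? Of the stretching of the two forming bonds in the imaginary mode, C4-C9 makes up 62%.

One question remains: where on the path does this structure stand? C4-C9 has covered 34% of the way to its product bond order at the transition state. Likewise, N2-C5 has covered 28% of the way to its product bond order. On average the two forming bonds stand at 31% of their change in bond order. The blind forecast that the transition state would be early holds: this is an early transition state.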